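Which bonds change in `CO/[C:9](=[CH:7]/[CH:1]=[N:3]/C)[CH3:2]>>CO[C:9](/[CH:7]=[CH:1]\[NH:3]C)=[CH2:2]`, and what does the calculation give for its barrier?

In the reactant, C9 carries a methoxy group and the methyl carbon C2, N3 carries a methyl group, and C7 and C1, the two carbons between C9 and N3, each bear one hydrogen. The drawing has double bonds at C9-C7 and C1-N3, joined through the single bond C7-C1. As drawn, from left to right, this step is a [1,5] sigmatropic shift of hydrogen from a methyl group, cis to the imine carbon and facing the lone pair of nitrogen, to the nitrogen of a 1-azadiene, giving a dienamine. The H2-C2 bond breaks and the H2-N3 bond forms. C2-C9 rises to a double bond, C9-C7 drops to a single bond, C7-C1 rises to a double bond and C1-N3 drops to a single bond. In the product `[CH2:2]=[C:9](/[CH:7]=[CH:1]\[NH:3]C)OC`, C2 is a methylene end and N3 bears the former H2 beside its methyl group.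

Gas phase, electronic energies, barriers from the reactant at its lowest located minimum; the geometries come from B3LYP-D3(BJ)/def2-SVP. Between M06-2X/def2-TZVP and ωB97M-V/def2-TZVP this step's barrier moves by +0.1 kcal/mol: from 30.1 kcal/mol to 30.2 kcal/mol. In its class the 193 steps computed alike have a median move of +0.5 kcal/mol; eight of ten of those steps lie between +0.2 kcal/mol and +0.8 kcal/mol: this step lies under the lower end of that span. What carries over to a next step computed alike is the barrier at M06-2X/def2-TZVP plus the class's median, with an allowance of 0.3 kcal/mol, as an estimate of the barrier at ωB97M-V/def2-TZVP: in the class itself that held for eight of ten or more of the steps. By themselves this step's two barriers differ by 0.1 kcal/mol; after the median is added the sum, 30.6 kcal/mol, stands 0.4 kcal/mol away, outside the allowance; for this one step adding the median widens the miss. This step belongs to the 193 steps counted.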